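`FC(F)(F)[C@H:2]([CH:6]=[CH2:9])[C@H:5](c1ccccc1)[CH:4]=[CH2:3]`

Start with the ring in which the bonds change: at the saddle point the reacting atoms C2, C6, C9, C3, C4 and C5 form a ring of six atoms, a chair. Here is the step as drawn: `FC(F)(F)[C@H:2]([CH:6]=[CH2:9])[C@H:5](c1ccccc1)[CH:4]=[CH2:3]>>FC(F)(F)/[CH:2]=[CH:6]/[CH2:9][CH2:3]/[CH:4]=[CH:5]/c1ccccc1`.

What can you read off the structures? In the reactant, C2 carries the trifluoromethyl group and the vinyl group of C6 and C9. C5 carries the phenyl group and the vinyl group of C4 and C3. C2 and C5 are joined to each other. Which bonds must change? C2-C5 breaks and C9-C3 forms. C6-C2 rises to a double bond, C5-C4 rises to a double bond, C9-C6 drops to a single bond and C4-C3 drops to a single bond. The product is one open chain, with the trifluoromethyl group at one end and the phenyl group at the other. The step drawn here, read from left to right, is a Cope rearrangement.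

Where was the geometry found? The saddle point and the minima on both sides were optimised at B3LYP-D3(BJ)/def2-SVP in the gas phase, and each other level you meet here is a single point on those geometries. Now put your questions. How high is the barrier at each level? What does the reaction energy come to? How far does each barrier lie from the one at the geometry's own level?

Energies are given in electronic energy at B3LYP-D3(BJ)/def2-SVP in the gas phase and a barrier is counted from the reactant at its lowest located minimum, unless something else is named. The calculation opens with a barrier that comes to 26.2 kcal/mol above the reactant at its lowest located minimum, in electronic energy at B3LYP-D3(BJ)/def2-SVP in the gas phase. Now change the level. Next comes a barrier that comes to 28.4 kcal/mol above the reactant at its lowest located minimum, in electronic energy at B3LYP/def2-SVP//B3LYP-D3(BJ)/def2-SVP in the gas phase. Then you have a barrier that comes to 28.2 kcal/mol above the reactant at its lowest located minimum, in electronic energy at PBE0-D3(BJ)/def2-TZVP//B3LYP-D3(BJ)/def2-SVP in the gas phase. And the last of the levels? Computed single points give a barrier that comes to 31.1 kcal/mol above the reactant at its lowest located minimum, in electronic energy at M06-2X/6-31G(d)//B3LYP-D3(BJ)/def2-SVP in the gas phase.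

Now turn to the two ends of the path. The calculation places them at a reaction energy that comes to -7.5 kcal/mol between the reactant and the product, each at its lowest located minimum, in electronic energy at B3LYP-D3(BJ)/def2-SVP in the gas phase. Next comes a reaction energy that comes to -9.9 kcal/mol between the reactant and the product, each at its lowest located minimum, in electronic energy at B3LYP/def2-SVP//B3LYP-D3(BJ)/def2-SVP in the gas phase. Then you have a reaction energy that comes to -8.2 kcal/mol between the reactant and the product, each at its lowest located minimum, in electronic energy at PBE0-D3(BJ)/def2-TZVP//B3LYP-D3(BJ)/def2-SVP in the gas phase. The last entry is a reaction energy that comes to -6.4 kcal/mol between the reactant and the product, each at its lowest located minimum, in electronic energy at M06-2X/6-31G(d)//B3LYP-D3(BJ)/def2-SVP in the gas phase.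

Back to the barrier, then: what separates each level from the geometry's own? Take the levels in the same order. Set against B3LYP-D3(BJ)/def2-SVP, B3LYP/def2-SVP//B3LYP-D3(BJ)/def2-SVP raises the barrier, counted from the reactant at its lowest located minimum, by 2.2 kcal/mol; both barriers are in electronic energy in the gas phase. Next, set against B3LYP-D3(BJ)/def2-SVP, PBE0-D3(BJ)/def2-TZVP//B3LYP-D3(BJ)/def2-SVP raises the barrier, counted from the reactant at its lowest located minimum, by 2.0 kcal/mol; both barriers are in electronic energy in the gas phase. Finally, set against B3LYP-D3(BJ)/def2-SVP, M06-2X/6-31G(d)//B3LYP-D3(BJ)/def2-SVP raises the barrier, counted from the reactant at its lowest located minimum, by 4.9 kcal/mol; both barriers are in electronic energy in the gas phase.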